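Notes to self, working from the drawing: `O=c1o[cH:3][c:1](C(F)(F)F)[cH:7][cH:2]1.CS[C:6]#[CH:8]>>CS[C:6]1=[CH:8][C@H:2]2C(=O)O[C@@H:3]1[C:1](C(F)(F)F)=[CH:7]2`. As drawn, from left to right, this step is a Diels-Alder reaction of a 2-pyrone with an alkyne.

The pyrone `O=c1o[cH:3][c:1](C(F)(F)F)[cH:7][cH:2]1` is a six-membered ring with one ring oxygen and a carbonyl carbon bonded to each other, a cyclic ester. Going round from the carbonyl carbon, the ring carbons run C2, C7, C1, C3, and C3 is bonded to the ring oxygen. C2 carries one hydrogen and stands next to the carbonyl carbon. C3 carries one hydrogen and stands next to the ring oxygen. C7 carries one hydrogen as well. C1 carries the trifluoromethyl group, and it is bonded to C3, so that group stands on the atom right beside one of the two reacting ring carbons. The alkyne `CS[C:6]#[CH:8]` has two different ends: C8 carries one hydrogen, and C6 carries a methylthio group through its sulfur.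

The pairing as drawn is C2 with C8 and C3 with C6. Two bonds form: C2-C8 and C3-C6. The sulfur-bearing alkyne carbon ends up on the ring carbon next to the ring oxygen, and the hydrogen-bearing alkyne carbon on the ring carbon next to the carbonyl carbon. Inside the pyrone, C1-C3 drops to a single bond, C2-C7 drops to a single bond, and C7-C1 rises to a double bond. The triple bond C8-C6 becomes a double bond.

The product `CS[C:6]1=[CH:8][C@@H:2]2[CH:7]=[C:1](C(F)(F)F)[C@H:3]1OC2=O` has a new six-membered all-carbon ring, and the ester link now bridges C2 and C3, each of which bears one hydrogen. The methylthio group stands on the new alkene carbon C6, and the trifluoromethyl group on the alkene carbon C1.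

Both barriers count from the separated molecules, at B3LYP-D3(BJ)/def2-SVP, with geometries and harmonic frequencies of that level, as ideal gases at 298.15 K and 1 atm each; in this class two molecules meet at the saddle point. From electronic to Gibbs free energy a barrier adds three changes: zero-point energy, thermal enthalpy, and entropy times minus the temperature. A correction of +13.5 kcal/mol leads from 15.8 kcal/mol in electronic energy to 29.3 kcal/mol in free energy. Two molecules become one unit at the saddle point, so free motion turns into vibration: the entropy term alone comes to +13.2 kcal/mol. In the 157 reactions counted for this class the median correction is +13.5 kcal/mol, four in five from +12.4 kcal/mol to +14.8 kcal/mol; here it lies inside that range. What to try on a further reaction of the class: add 13.5 kcal/mol, allow a margin of 1.3 kcal/mol; at least four cases in five stayed inside that. Here: 29.3 kcal/mol by the sum, 29.3 kcal/mol by the calculation: 0.0 kcal/mol apart, inside the margin.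

How often such an estimate holds was counted on some computed cases of the class; for further cases it may hold less often.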